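`O=C1CC[N+:4](=[CH2:5])[N-:6]1.CC(C)(C)[C:2]#[CH:1]>>CC(C)(C)[C:2]1=[CH:1][CH2:5][N:4]2CCC(=O)[N:6]21`

`O=C1CC[N+:4](=[CH2:5])[N-:6]1.COB(OC)[C:2]#[CH:1]>>COB(OC)[C:2]1=[CH:1][CH2:5][N:4]2CCC(=O)[N:6]21`

The pair shown is made of two reactions of a single class: each time, from left to right as drawn, a 1,3-dipolar cycloaddition of an azomethine imine to an alkyne.

The single change between the two reactions is the group on C2: the tert-butyl member carries a tert-butyl group there, the dimethoxyboryl member a dimethoxyboryl group. On the left-hand side of each reaction stand two molecules. One is the same in both members: a five-membered ring with an exocyclic methylene carbon, C5, double-bonded to the ring nitrogen N4, which bears a formal positive charge; its ring neighbour N6 bears a formal negative charge and is joined to the carbonyl carbon. The other is a terminal alkyne, with hydrogen on C1 and the changed group on C2. On the right-hand side stands one neutral molecule of two fused rings. C5-C1 forms, and N6-C2 forms. No bond breaks. C5-N4 drops to a single bond, and C1-C2, a triple bond on the left-hand side, is a double bond on the right-hand side. The new five-membered ring holds C1, C2, C5, N4 and N6, and it shares both nitrogen atoms with the old ring. The changed group sits directly on C2 on both sides: on the left-hand side on an alkyne carbon, on the right-hand side on a ring carbon that carries the new bond to N6 and the double bond to C1.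

Right-hand side less left-hand side, taken between the separate, relaxed molecules of the two sides: that is either member's reaction energy; structures are not part of the comparison: reactants and products are the gas-phase ones in both media; only the medium changes; the reaction energies stay electronic and at B3LYP-D3(BJ)/def2-SVP; reaction energies are ranked with their signs, the more negative being the lower, and not ranked at 1.0 kcal/mol or less apart.

The reaction energies in the gas phase are -62.5 kcal/mol (the tert-butyl member) and -58.6 kcal/mol (the dimethoxyboryl member): a difference of 3.9 kcal/mol, and the tert-butyl member lies lower.

Taken in a conductor-like polarizable continuum model of toluene, the reaction energy is -57.4 kcal/mol in the tert-butyl member's case and -53.6 kcal/mol in the dimethoxyboryl member's; the two differ by 3.8 kcal/mol, with the tert-butyl member the lower.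

Subtracting the tert-butyl member's reaction energy from the dimethoxyboryl member's gives the energy of a formal exchange: the dimethoxyboryl member's reaction forwards, the tert-butyl member's backwards.

The shifts from the gas phase to the conductor-like model of toluene are +5.1 kcal/mol (the tert-butyl member) and +5.0 kcal/mol (the dimethoxyboryl member); the difference reads +3.9 kcal/mol in the gas phase and +3.8 kcal/mol in the conductor-like model of toluene and so changes by 0.1 kcal/mol.

The count for this class covers 263 pairs built from 257 reactions: 0.3 kcal/mol is the median size of a difference's change, 3.1 kcal/mol that of a reaction energy's shift; in eight pairs out of ten the change is 0.7 kcal/mol or less; of 197 pairs with a lower member in the gas phase, that member is still the lower in the conductor-like model of toluene in 191, the other one in none, and the call is too close in 6; this pair is one of the pairs counted for the class.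

Looking ahead to the next pair of this class, take the difference in the conductor-like model of toluene to be its value in the gas phase: within 0.7 kcal/mol of that value eight times out of ten; in 191 of the 197 ranked pairs the lower member stays the same; for a single reaction energy the median shift is 3.1 kcal/mol: at least twice a difference's 0.3 kcal/mol; what is measured is the change of medium, not the error of the continuum model.

In this pair the difference changes by 0.1 kcal/mol, within the rule's 0.7 kcal/mol; the tert-butyl member stays the lower member, in the gas phase and in the conductor-like model of toluene.

How often such an estimate holds was counted on some computed cases of the class; for further cases it may hold less often.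

With the geometries unchanged, a better level, ωB97M-V/def2-TZVP, gives gas-phase reaction energies of -59.5 kcal/mol for the tert-butyl member and -55.7 kcal/mol for the dimethoxyboryl member.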